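In `Cc1ccc([C:3]#[N+:10][CH-:8]/[CH:6]=[CH:9]\[CH3:1])cc1>>Cc1ccc(/[CH:3]=[N:10]/[CH:8]=[CH:6]\[CH:9]=[CH2:1])cc1`, the nitrile carbon C3 bears a para-tolyl group and is linked through N10 to C8, and the methyl carbon C1 stands on C9 at the far end of the vinyl group. The step drawn here, read from left to right, is a [1,6] shift of hydrogen from a methyl group, cis to the dipole on the far carbon of the vinyl group, to the nitrile carbon of a C-vinyl nitrile ylide, giving a 2-azatriene. The reactant carries a formal positive charge on N10 and a formal negative charge on C8. C3 has no hydrogen and is triply bonded to N10, while C8 bears one hydrogen and is bonded to C6. C6 and C9 share a double bond, and each of them bears one hydrogen. In the step, H1-C1 breaks and H1-C3 forms. C1-C9 rises to a double bond, C6-C8 rises to a double bond, and C9-C6 drops to a single bond. The product `[CH2:1]=[CH:9]/[CH:6]=[CH:8]\[N:10]=[CH:3]\c1ccc(C)cc1` carries no formal charges: C3 now bears the former H1 beside the para-tolyl group and is doubly bonded to N10, and C1 is a terminal methylene carbon. Gas phase, electronic energies, barriers from the reactant at its lowest located minimum; the geometries come from B3LYP-D3(BJ)/def2-SVP. From B3LYP-D3(BJ)/def2-SVP to ωB97M-V/def2-TZVP this step's barrier goes from 10.5 kcal/mol to 13.2 kcal/mol: by +2.7 kcal/mol. The class's own record, 166 steps computed alike: a median move of +2.8 kcal/mol, eight of ten from +2.0 kcal/mol to +3.6 kcal/mol: this step lies inside that span. Take the barrier at B3LYP-D3(BJ)/def2-SVP of a next step computed alike and add the median of its class; the barrier at ωB97M-V/def2-TZVP should lie within 0.8 kcal/mol of that: in the class itself that held for eight of ten or more of the steps. The bare distance between this step's two barriers is 2.7 kcal/mol; the class's median added gives a sum of 13.3 kcal/mol, 0.1 kcal/mol away: within the allowance. This step is itself among the 166 steps counted.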